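A: The bonds that break in `CCO[C:8]1=[CH:9][C@@H:5](c2ccccc2)[N:3]=[N:2][CH2:4]1>>CCO[C:8](/[CH:9]=[CH:5]\c1ccccc1)=[CH2:4].[N:3]#[N:2]` are C5-N3 and C4-N2.

B: And the rest of the ring?

A: C5-C9 rises to a double bond. C8-C4 rises to a double bond. C9-C8 drops to a single bond. N2-N3 is drawn double on the left and triple on the right.

B: Where are the substituents?

A: C4 carries two hydrogens and is bonded to N2 and C8. C5 carries the phenyl group and is bonded to N3 and C9. The ethoxy group stays on C8 throughout.

B: The ring on the left has six members, and the right side holds two molecules: a chain of four carbons, C4, C8, C9 and C5, and dinitrogen.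

A: The step drawn here, read from left to right, is a retro-Diels-Alder loss of dinitrogen from a 3,6-dihydropyridazine to a diene.

B: Then the open questions. How high is the barrier of this step? From which point is it counted? How does the number move with the method?

A: Let us fix the terms: unless something else is named, an energy here is an electronic energy at ωB97M-V/def2-TZVP on geometries from B3LYP-D3(BJ)/def2-SVP in the gas phase, and a barrier is counted from the reactant at its lowest located minimum. In the calculation the saddle point carries a barrier of 18.2 kcal/mol in electronic energy above the reactant at its lowest located minimum at ωB97M-V/def2-TZVP//B3LYP-D3(BJ)/def2-SVP in the gas phase.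

B: One molecule goes in, so no separated partners enter the count. What other starting point is there?

A: The same saddle point carries a barrier of 13.2 kcal/mol in electronic energy above the minimum at the reactant end of the path at ωB97M-V/def2-TZVP//B3LYP-D3(BJ)/def2-SVP in the gas phase.

B: One saddle point, two numbers. Now keep the geometries and change the method. What comes out?

A: On the geometries optimised at B3LYP-D3(BJ)/def2-SVP, the saddle point's and those of the minima on both sides, the barrier in electronic energy above the reactant at its lowest located minimum in the gas phase comes to 14.1 kcal/mol at B3LYP-D3(BJ)/def2-SVP, 12.7 kcal/mol at B3LYP-D3(BJ)/def2-TZVP, 16.9 kcal/mol at M06-2X/6-311+G(d,p), 17.0 kcal/mol at PBE0-D3(BJ)/def2-TZVP and 18.2 kcal/mol at ωB97M-V/def2-TZVP.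

B: And the shifts against the level that supplied the geometries?

A: Going from B3LYP-D3(BJ)/def2-SVP to B3LYP-D3(BJ)/def2-TZVP//B3LYP-D3(BJ)/def2-SVP, in electronic energy in the gas phase, lowers the barrier, counted from the reactant at its lowest located minimum, by 1.4 kcal/mol. Next, going from B3LYP-D3(BJ)/def2-SVP to M06-2X/6-311+G(d,p)//B3LYP-D3(BJ)/def2-SVP, in electronic energy in the gas phase, raises the barrier, counted from the reactant at its lowest located minimum, by 2.8 kcal/mol. Then, going from B3LYP-D3(BJ)/def2-SVP to PBE0-D3(BJ)/def2-TZVP//B3LYP-D3(BJ)/def2-SVP, in electronic energy in the gas phase, raises the barrier, counted from the reactant at its lowest located minimum, by 2.9 kcal/mol.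

B: Where does the step lead?

A: The path has a reaction energy in electronic energy between the minima at the two ends of the path at ωB97M-V/def2-TZVP//B3LYP-D3(BJ)/def2-SVP in the gas phase that comes to -40.1 kcal/mol. It also has a reaction energy in electronic energy between the minima at the two ends of the path at B3LYP-D3(BJ)/def2-SVP in the gas phase that comes to -36.7 kcal/mol.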